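Trace the reaction `C[N:3]=[N+:5]=[N-:2].CCO[C:1]1=[CH:6]CCC1>>CCO[C@@:1]12CCC[C@@H:6]1[N:3](C)[N:5]=[N:2]2` along its path from the reactant end to the product end, and state where the transition state lies and how the new bonds change.

At the reactant end of the path every bond stands as drawn on the left of the arrow. On that side stand two molecules. One is a chain of three nitrogens: N3 carries the methyl group and a double bond to N5, N5 bears the formal positive charge, and N2 at the other end of the chain bears the formal negative charge. The other is a five-membered carbon ring with one double bond, C6-C1; C1 carries the ethoxy group through its oxygen, and C6 carries one hydrogen.

As drawn, from left to right, this step is a 1,3-dipolar cycloaddition of an azide to an alkene.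

Comparing the two sides of the arrow gives the bonds to account for. Two bonds form: N3-C6 joins the nitrogen with the methyl group to the ring carbon with the hydrogen, and N2-C1 joins the end nitrogen to the ring carbon with the ethoxy group. C6-C1 drops to a single bond. N3-N5 drops to a single bond. N5-N2 is drawn double on both sides of the arrow. The molecule on the right holds two five-membered rings that share one carbon-carbon bond, and one of these rings contains the three nitrogens.

For all the numbers along the path, the level is B3LYP-D3(BJ)/def2-SVP in the gas phase, the energies are given in electronic energy and a barrier is counted from the complex of the two partners, unless something else is named. For the changing bonds, bond orders are Wiberg bond orders in the IAO basis.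

The atoms to look at on the climb are N3 with C6 and N2 with C1. 23% into the stretch of the path in which the bonds change, the electronic energy at B3LYP-D3(BJ)/def2-SVP in the gas phase stands at 19.4 kcal/mol above the complex of the two partners; N3-C6 is 2.30 Å long (bond order 0.17), N2-C1 is 2.38 Å long (0.16).

Where does the transition state lie? The transition state lies at 38% of the stretch of the path in which the bonds change. The climb to this saddle point comes to a 21.3 kcal/mol barrier above the complex of the two partners, in electronic energy at B3LYP-D3(BJ)/def2-SVP in the gas phase. Beside it stands a 25.6 kcal/mol barrier above the complex of the two partners, in electronic energy at ωB97M-V/def2-TZVP//B3LYP-D3(BJ)/def2-SVP in the gas phase.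

How far have the two forming bonds come at the transition state? The two forming bonds have made 32% of their change in bond order at the transition state, on average: by that measure (under 40% early, over 60% late) it is early; where it lies on the way, in per cent of the stretch, is another measure.

Do N3-C6 and N2-C1 change together or one after the other? Along the path N3-C6 and N2-C1 change together. Counted per bond, N3-C6 has made half of its change by 51% of the stretch of the path in which the bonds change, and N2-C1 has made half of its change by 52% of that stretch. Along the path the bonds change in one stage.

Then N3 with C6 and N2 with C1 come into view again. 96% into the stretch of the path in which the bonds change, the electronic energy at B3LYP-D3(BJ)/def2-SVP in the gas phase stands at 14.6 kcal/mol below the complex of the two partners; N3-C6 is 1.58 Å long (bond order 0.91), N2-C1 is 1.62 Å long (0.87).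

From the point at 96% of that stretch the energy has 10.7 kcal/mol yet to fall to the minimum at the product end of the path. The step has a reaction energy of -25.3 kcal/mol between the minima at the two ends of the path, in electronic energy at B3LYP-D3(BJ)/def2-SVP in the gas phase.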